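`CC[C:1](=O)[O:9]/[C:3](C)=[N:6]/c1ccc(C)cc1`

A: Look at the groups first. C1 carries an ethyl group and a carbonyl oxygen, and it is bonded to O9. O9 links C1 to C3, and C3 bears a methyl group. C3 is double-bonded to N6, and N6 bears a para-methylphenyl ring.

B: N6 is separated from C1 by C3 and O9, then. Show me the step.

A: The step runs `CC[C:1](=O)[O:9]/[C:3](C)=[N:6]/c1ccc(C)cc1>>CC[C:1](=O)[N:6](c1ccc(C)cc1)[C:3](C)=[O:9]`.

B: Does it have a name?

A: The step drawn here, read from left to right, is a Mumm rearrangement.

B: Which bonds change?

A: N6-C1 forms and O9-C1 breaks. C3-O9 rises to a double bond, and C3-N6 drops to a single bond. In the product, N6 carries both acyl groups and the para-methylphenyl ring.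

B: What would a forecaster expect from these structures alone?

A: The forecaster pictured one concerted passage through a cyclic transition state. It reasoned that the lone pair on N6 would add to C1 as O9 let go. It reasoned that the aryl ring should drain some density from that lone pair. The forecaster thought that C1 would be an ordinary ester-type carbonyl carbon. The forecaster judged that forcing the planar imidate into that cyclic geometry would cost the most. It assumed that the gas phase would give the polarized transition state no help.

B: And the energy of the whole step?

A: The forecaster expected a clearly downhill step. It reasoned that two carbonyls sharing one nitrogen should bring a gain. It argued that the new carbon-oxygen double bond at O9 would add to that gain. It assumed that the para-methylphenyl group would change little.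

B: Now the barrier itself.

A: Here the level is ωB97M-V/def2-TZVP//B3LYP-D3(BJ)/def2-SVP in the gas phase, energies are told in electronic energy and a barrier is measured from the reactant at its lowest located minimum, save where something else is named. The calculation gives a barrier that comes to 19.6 kcal/mol above the reactant at its lowest located minimum, in electronic energy at ωB97M-V/def2-TZVP//B3LYP-D3(BJ)/def2-SVP in the gas phase.

B: And the forecast of it?

A: The blind forecast of 28.0 kcal/mol for the barrier in electronic energy above the reactant at its lowest located minimum at ωB97M-V/def2-TZVP//B3LYP-D3(BJ)/def2-SVP in the gas phase turned out 8.4 kcal/mol too high.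

B: Which other starting point does the path offer?

A: The path supplies a barrier that comes to 17.8 kcal/mol above the minimum at the reactant end of the path, in electronic energy at ωB97M-V/def2-TZVP//B3LYP-D3(BJ)/def2-SVP in the gas phase.

B: What about the same structures at other levels?

A: One set of structures, the saddle point and the minima on both sides as optimised at B3LYP-D3(BJ)/def2-SVP, gives a barrier in electronic energy above the reactant at its lowest located minimum in the gas phase of 17.2 kcal/mol at B3LYP-D3(BJ)/def2-SVP, 17.0 kcal/mol at B3LYP-D3(BJ)/6-31G(d), 21.4 kcal/mol at M06-2X/6-311+G(d,p), 22.3 kcal/mol at M06-2X/6-31G(d) and 19.6 kcal/mol at ωB97M-V/def2-TZVP.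

B: How does each stand against the level of the geometry?

A: Take them in turn. Set against B3LYP-D3(BJ)/def2-SVP, B3LYP-D3(BJ)/6-31G(d)//B3LYP-D3(BJ)/def2-SVP moves the barrier, counted from the reactant at its lowest located minimum, by 0.2 kcal/mol: the two values count as about the same; both barriers are in electronic energy in the gas phase.

B: Next?

A: Set against B3LYP-D3(BJ)/def2-SVP, M06-2X/6-31G(d)//B3LYP-D3(BJ)/def2-SVP raises the barrier, counted from the reactant at its lowest located minimum, by 5.1 kcal/mol; both barriers are in electronic energy in the gas phase.

B: And the last one?

A: Set against B3LYP-D3(BJ)/def2-SVP, M06-2X/6-311+G(d,p)//B3LYP-D3(BJ)/def2-SVP raises the barrier, counted from the reactant at its lowest located minimum, by 4.2 kcal/mol; both barriers are in electronic energy in the gas phase.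

B: Where does the step lead?

A: The step reaches a reaction energy of -12.5 kcal/mol between the reactant and the product, each at its lowest located minimum, in electronic energy at ωB97M-V/def2-TZVP//B3LYP-D3(BJ)/def2-SVP in the gas phase.

B: And the forecast for that end?

A: The blind forecast of -17.0 kcal/mol for the reaction energy in electronic energy between the reactant and the product, each at its lowest located minimum at ωB97M-V/def2-TZVP//B3LYP-D3(BJ)/def2-SVP in the gas phase turned out 4.5 kcal/mol too low.

B: And along the path?

A: The path has a reaction energy of -14.1 kcal/mol between the minima at the two ends of the path, in electronic energy at ωB97M-V/def2-TZVP//B3LYP-D3(BJ)/def2-SVP in the gas phase. It also has a reaction energy of -15.8 kcal/mol between the minima at the two ends of the path, in electronic energy at B3LYP-D3(BJ)/def2-SVP in the gas phase.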